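`O=[C:4]([N:1]=[N+:3]=[N-:5])[C:7]1(c2c(F)c(F)c(F)c(F)c2F)CCC1`

Notes to self: C7-N1 forms, C7-C4 breaks and N1-N3 breaks in `O=[C:4]([N:1]=[N+:3]=[N-:5])[C:7]1(c2c(F)c(F)c(F)c(F)c2F)CCC1>>[N:5]#[N:3].O=[C:4]=[N:1][C:7]1(c2c(F)c(F)c(F)c(F)c2F)CCC1`. The step drawn here, read from left to right, is a Curtius rearrangement.

Left side first, and it is one molecule, the acyl azide `[N-:5]=[N+:3]=[N:1][C:4](=O)[C:7]1(c2c(F)c(F)c(F)c(F)c2F)CCC1`. C4 is the carbonyl carbon, and its three neighbours are the oxygen, N1 and C7. The azide chain runs N1, N3, N5, drawn with double bonds along it, a formal plus charge on N3 and a formal minus charge on N5. C7 is a member of a four-membered carbocycle, with two ring methylene carbons as neighbours. Its fourth substituent is a pentafluorophenyl ring: six aromatic carbons, five of them carrying fluorine, the sixth bonded to C7.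

Right side: two separate molecules. One is dinitrogen, `[N:5]#[N:3]`, built from N3 and N5, with no formal charges left on either atom. The other is the isocyanate `O=[C:4]=[N:1][C:7]1(c2c(F)c(F)c(F)c(F)c2F)CCC1`, a neutral molecule with the chain oxygen, C4, N1, C7.

Now the bonds, one at a time. C7-N1 is the new bond, and C7 passes from C4 to N1. C7-C4 is lost, which leaves C4 with two neighbours, the oxygen and N1. N1-N3 breaks, and that cut is what releases the dinitrogen. C4-N1 rises to a double bond. N3-N5 rises to a triple bond. On the product side N1 has two neighbours, C4 and C7, and C7 has N1, the two ring methylene carbons and the pentafluorophenyl ring around it.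

Reaction energies are differences between the separate, relaxed molecules of the two sides; electronic energies in the gas phase are used throughout; one set of geometries, optimised at B3LYP-D3(BJ)/def2-SVP, serves both levels.

The reaction energy of this step is -47.2 kcal/mol at B3LYP/def2-SVP, -43.3 kcal/mol at B3LYP-D3(BJ)/def2-SVP; the shift is +3.9 kcal/mol.

In this class, with 224 steps counted, the same change of level shifts the reaction energy by +3.2 kcal/mol in the median, by +2.4 kcal/mol to +3.8 kcal/mol in eight of ten; this step, one of those counted, lies over that span.

Given a further step of the class, the estimate of the reaction energy at B3LYP-D3(BJ)/def2-SVP is the value at B3LYP/def2-SVP plus 3.2 kcal/mol; 0.8 kcal/mol is the margin, as far as that span reaches from the median; the margin is on the shift between the two levels alone, not on how accurate either level is.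

For this step the rule yields -47.2 kcal/mol plus 3.2 kcal/mol, that is -44.0 kcal/mol, against -43.3 kcal/mol at B3LYP-D3(BJ)/def2-SVP; the difference, 0.7 kcal/mol, is inside the margin; a step beyond the span's end nearer the median can still lie inside the margin, which is the span's longer side. With the geometries unchanged, a better level, ωB97M-V/def2-TZVP, gives this step a reaction energy of -52.8 kcal/mol.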